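`C/[N:2]=[N+:4](\C)[N-:6]C(=O)CC#N.C[C:7]#[CH:1]>>C[N:2]1[N:4](C)[N:6](C(=O)CC#N)[C:7](C)=[CH:1]1`

`C/[N:2]=[N+:4](\C)[N-:6]C(=O)CC#N.N#CC[C:7]#[CH:1]>>C[N:2]1[N:4](C)[N:6](C(=O)CC#N)[C:7](CC#N)=[CH:1]1`

Each of the two reactions drawn here, read from left to right, is a 1,3-dipolar cycloaddition of an azimine to an alkyne.

The single change between the two structures is the group on C7 of the alkyne: a methyl group in the methyl member, and a cyanomethyl group in the cyanomethyl member, whose methylene carbon is bonded to C7 and carries a cyano group. This group sits directly on a reacting atom, as C7 is one end of the new bond N6-C7. All other atoms are common to both members. The azimine is a chain of three nitrogen atoms, N2, N4 and N6. N2 carries a methyl group and is double-bonded to N4, which carries a second methyl group and a formal positive charge. N6 carries the formal negative charge and an acyl group: a carbonyl carbon joined to a methylene group that bears a cyano group. The alkyne is terminal: C1 carries hydrogen, C7 carries the varied group, and C1-C7 is a triple bond. Two new bonds form in the same step, N2-C1 and N6-C7, joining the ends of the nitrogen chain to the two alkyne carbons. No atom-to-atom connection of the reactants is severed: N2-N4 drops to a single bond, and C1-C7 becomes a double bond. The product of each member is an uncharged ring of five atoms, N2, N4, N6, C7 and C1, with methyl groups on N2 and N4, the acyl group on N6, hydrogen on C1 and the varied group on C7.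

All barriers here are electronic energies from one level, B3LYP-D3(BJ)/def2-SVP; two barriers that lie 1.0 kcal/mol or less apart count as too close to call; a barrier means, for both members, the height above the separated molecules; both media use one set of geometries, optimised in the gas phase. The barriers in the gas phase are 5.8 kcal/mol for the methyl member and 2.0 kcal/mol for the cyanomethyl member, a gap of 3.8 kcal/mol with the cyanomethyl member as the lower. In a conductor-like polarizable continuum model of acetonitrile one finds a barrier of 9.9 kcal/mol for the methyl member and of 6.9 kcal/mol for the cyanomethyl member; between the two lies a gap of 3.0 kcal/mol, the cyanomethyl member being the lower. The methyl member's barrier moves by +4.1 kcal/mol from the gas phase to the conductor-like model of acetonitrile, the cyanomethyl member's by +4.9 kcal/mol; the gap between the two, counted as the cyanomethyl member's barrier less the methyl member's, changes from -3.8 kcal/mol to -3.0 kcal/mol, by 0.8 kcal/mol. Among 354 counted pairs that 297 reactions of the class form, a single barrier moves by a median of 3.7 kcal/mol, the gap of a pair by a median of 1.1 kcal/mol, signs left aside; eight of ten gaps stay within 2.1 kcal/mol; taken over the 213 pairs whose gap is called in the gas phase: the same order in the conductor-like model of acetonitrile in 173, the other order in 2, too close to call in 38; this pair is one of those counted. As for a further pair of this class, the gap in the gas phase stands for the gap in the conductor-like model of acetonitrile, give or take 2.1 kcal/mol in eight cases of ten; against a gap's 1.1 kcal/mol, a barrier's own median move is 3.7 kcal/mol: twice as much or more; none of these numbers says how accurate the continuum model is. Worked on this pair: a move of 0.8 kcal/mol, within the allowance of 2.1 kcal/mol; and the order stands: the lower barrier is the cyanomethyl member's in the gas phase and in the conductor-like model of acetonitrile.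

How often such an estimate holds was counted on some computed cases of the class; for further cases it may hold less often.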